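How high is the barrier here, and what has to move to get over it? Here is the molecule, and start and end share this one drawing: `[NH:2]([c:7]1c(c(ccc1)-n1cnnn1)C)[C:1]([c:6]1oc2ccccc2[cH:3]1)=[O:5]`. What happens here is a rotation about the bond from carbon to nitrogen of an N-aryl amide. Reading it slowly: the carbonyl carbon C1 carries O5, N2 and C6, and C6 belongs to the five-membered ring of a benzofuran, with the ring oxygen on one side and C3 on the other. N2 carries H2 and C7, and C7 belongs to a benzene ring with a methyl group on the neighbouring carbon and, one step further along, a tetrazole ring attached through one of its nitrogens. A neural network potential named OrbMol v2 supplied the energies and structures. On the C1 side of the bond to watch sit O5 and the benzofuran; on the N2 side sit H2 and the substituted benzene ring. Each of those rings hangs on a single bond of its own, C7-N2 and C1-C6.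

The drawing gives no angles, and my questions start there. Which atom faces O5 at each end? Does N2 keep its three neighbours in one plane on the way up? What happens to C1-N2 at the top? Do the two rings sit still during all this? And where do the top and the end lie in energy?

First, the sides of the carbonyl. C7 and H2 trade places: C7 is on the side of O5 in the starting form, H2 in the final form. The dihedral angle O5-C1-N2-H2 goes from about 175° through 71° at the top of the barrier to about 5°. The torsion angle O5-C1-N2-C7 goes from about -5° through -62° at the top of the barrier to about -160°. At the top of the barrier C7 and H2 straddle the carbonyl plane and lean toward O5.

Now the bond itself and its nitrogen. At the top of the barrier C1-N2 comes to 1.45 Å; it is 1.37 Å in the starting form and 1.38 Å in the final form. In the starting form the angle sum at N2 is 360°, at the top of the barrier about 340°, in the final form 358°.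

Then the two rings. The group joined through C7-N2 turns as well. A turn about C1-C6 comes with the motion. C1-C6 goes from 1.49 Å in the starting form to 1.46 Å at the top of the barrier and to 1.48 Å in the final form. In the starting form the departure from flat about C1-C6 is about 15°, at the top of the barrier about 5°, in the final form about 30°.

The potential approximates ωB97M-V/def2-TZVPD. That leaves the energies, the question I opened with. Barriers count from the starting form, in gas-phase electronic energy. The path passes through a saddle point 11.8 kcal/mol above the start. A single starting conformer lies behind the barrier. The end lies 3.1 kcal/mol above the start. The final form then faces a barrier of 8.7 kcal/mol for the way back. Only one of the two paths over the top was computed.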